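Look first at the reactant, `CC(=O)O[C:5]1=[CH:8][C@:3](C)([C:6](C)=O)[CH:7]=[CH:2]1`. The ring holds five carbon atoms. C3 is the quaternary one: it carries a methyl group and an acetyl group, whose carbonyl carbon is C6. On one side of C3 stands C7, doubly bonded to C2. On the other side stands C8, doubly bonded to C5, and C5 bears an acetoxy group. Both neighbours of C3 carry one hydrogen each.

Now you can read the whole change: `CC(=O)O[C:5]1=[CH:8][C@:3](C)([C:6](C)=O)[CH:7]=[CH:2]1>>CC(=O)O[C:5]1=[CH:2][CH:7]=[C:3](C)[C@H:8]1[C:6](C)=O`. What moves? C6-C3 breaks and C6-C8 forms, in the same step. The double bonds shift with it: C8-C5 drops to a single bond, C5-C2 rises to a double bond, C2-C7 drops to a single bond and C3-C7 rises to a double bond. In the product, C8 carries a hydrogen and the acetyl group, C3 keeps the methyl group, and the acetoxy group stays on C5.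

As drawn, from left to right, this step is a [1,5]-sigmatropic shift of an acyl group around a cyclopentadiene ring.

How high would you put the climb from the structures alone? The forecaster reasoned that C6 could bridge C3 and C8 in a three-centre arrangement. It expected the carbonyl oxygen to accept some electron density on the way. The forecaster expected a barrier below those of hydrogen or alkyl shifts. And the energy of the step? The forecaster expected the methyl group to stabilise a double bond once it stood on a double-bonded carbon. It reasoned that losing the quaternary centre at C3 would bring relief as well. Both effects should make the step run downhill.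

Now let us pin the terms down. What follows is electronic energy at ωB97M-V/def2-TZVP on geometries from B3LYP-D3(BJ)/def2-SVP in the gas phase wherever nothing else is named, with each barrier counted from the reactant at its lowest located minimum. For this step the calculation arrives at a barrier of 29.5 kcal/mol in electronic energy above the reactant at its lowest located minimum at ωB97M-V/def2-TZVP//B3LYP-D3(BJ)/def2-SVP in the gas phase. The blind forecast of 24.0 kcal/mol for the barrier in electronic energy above the reactant at its lowest located minimum at ωB97M-V/def2-TZVP//B3LYP-D3(BJ)/def2-SVP in the gas phase lies 5.5 kcal/mol under the calculated value.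

Where does the count start? Take the minimum at the reactant end of the path as your zero, and you get a barrier of 26.8 kcal/mol in electronic energy above the minimum at the reactant end of the path at ωB97M-V/def2-TZVP//B3LYP-D3(BJ)/def2-SVP in the gas phase.

Next, keep the structures and change the method. On the geometries optimised at B3LYP-D3(BJ)/def2-SVP, the saddle point's and those of the minima on both sides, the barrier in electronic energy above the reactant at its lowest located minimum in the gas phase comes to 26.1 kcal/mol at B3LYP-D3(BJ)/def2-SVP, 28.4 kcal/mol at M06-2X/6-311+G(d,p), 25.5 kcal/mol at PBE0-D3(BJ)/def2-TZVP, 29.1 kcal/mol at ωB97X-D/6-311+G(d,p) and 29.5 kcal/mol at ωB97M-V/def2-TZVP. Each of the others can be set against the level of the geometries. Going from B3LYP-D3(BJ)/def2-SVP to M06-2X/6-311+G(d,p)//B3LYP-D3(BJ)/def2-SVP, in electronic energy in the gas phase, raises the barrier, counted from the reactant at its lowest located minimum, by 2.3 kcal/mol. Going from B3LYP-D3(BJ)/def2-SVP to ωB97X-D/6-311+G(d,p)//B3LYP-D3(BJ)/def2-SVP, in electronic energy in the gas phase, raises the barrier, counted from the reactant at its lowest located minimum, by 3.0 kcal/mol. Going from B3LYP-D3(BJ)/def2-SVP to PBE0-D3(BJ)/def2-TZVP//B3LYP-D3(BJ)/def2-SVP, in electronic energy in the gas phase, moves the barrier, counted from the reactant at its lowest located minimum, by 0.6 kcal/mol, which counts as about the same.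

What about a surrounding medium? Take acetonitrile to begin with. Going from the gas phase to a conductor-like polarizable continuum model of acetonitrile at B3LYP-D3(BJ)/def2-SVP, in electronic energy, moves the barrier, counted from the reactant at its lowest located minimum, by 0.7 kcal/mol, which counts as about the same. Going from the gas phase to the SMD (solvation model based on density) continuum model of acetonitrile at B3LYP-D3(BJ)/def2-SVP, in electronic energy, moves the barrier, counted from the reactant at its lowest located minimum, by 1.0 kcal/mol, which counts as about the same. Then take toluene. Going from the gas phase to a conductor-like polarizable continuum model of toluene at B3LYP-D3(BJ)/def2-SVP, in electronic energy, moves the barrier, counted from the reactant at its lowest located minimum, by 0.4 kcal/mol, which counts as about the same. Going from the gas phase to the SMD (solvation model based on density) continuum model of toluene at B3LYP-D3(BJ)/def2-SVP, in electronic energy, moves the barrier, counted from the reactant at its lowest located minimum, by 0.4 kcal/mol, which counts as about the same.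

Where does the step lead, finally? The path ends with a reaction energy in electronic energy between the minima at the two ends of the path at ωB97M-V/def2-TZVP//B3LYP-D3(BJ)/def2-SVP in the gas phase that comes to -3.7 kcal/mol. The geometry's own method shows a reaction energy in electronic energy between the minima at the two ends of the path at B3LYP-D3(BJ)/def2-SVP in the gas phase that comes to -5.7 kcal/mol. The last count is a reaction energy in electronic energy between the separate, relaxed molecules of the two sides at ωB97M-V/def2-TZVP//B3LYP-D3(BJ)/def2-SVP in the gas phase that comes to -1.7 kcal/mol. The blind forecast of -10.0 kcal/mol for the reaction energy in electronic energy between the separate, relaxed molecules of the two sides at ωB97M-V/def2-TZVP//B3LYP-D3(BJ)/def2-SVP in the gas phase lies 8.3 kcal/mol under the calculated value.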